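I start with what is drawn: `FC(F)(F)[C:7]([CH:6]=[CH2:4])=[CH2:3].c1cc(C[CH:5]=[O:2])co1>>FC(F)(F)[C:7]1=[CH:6][CH2:4][O:2][C@@H:5](Cc2ccoc2)[CH2:3]1`. C7 carries the trifluoromethyl group. C7 is bonded to C3 and to C6, and C6 is bonded to C4. These four carbons make up the diene, with methylene ends at C3 and C4. C5 is the aldehyde carbon, double-bonded to O2. A methylene links C5 to a furan ring.

As drawn, from left to right, this step is a hetero-Diels-Alder reaction of a diene with a heterodienophile.

C3-C5 forms and C4-O2 forms. C7-C6 rises to a double bond. C3-C7 drops to a single bond, C6-C4 drops to a single bond, and C5-O2 drops to a single bond. The transition state is endo, and its reacting atoms form a ring of six atoms.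

How high is the barrier? The forecaster reasoned that the trifluoromethyl group would pull electron density from the diene. It reasoned that a simple aliphatic aldehyde would be only a modest electrophile. The forecaster assumed that the aldehyde oxygen would stay unactivated with no acid present. It concluded that the barrier would stay close to that of an unactivated thermal reaction.

And the energy of the step? The forecaster reasoned that two sigma bonds would replace a carbon-carbon pi bond and a carbon-oxygen pi bond. It judged that the step would be reliably downhill in electronic energy. It thought the strong carbonyl pi bond would keep the gain below that of an all-carbon cycloaddition.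

Now I need numbers. Energies are given in electronic energy at ωB97M-V/def2-TZVP//B3LYP-D3(BJ)/def2-SVP in the gas phase and a barrier is counted from the separated molecules, unless something else is named. The calculation finds a barrier that comes to 23.8 kcal/mol above the separated molecules, in electronic energy at ωB97M-V/def2-TZVP//B3LYP-D3(BJ)/def2-SVP in the gas phase. The blind forecast of 29.0 kcal/mol for the barrier in electronic energy above the separated molecules at ωB97M-V/def2-TZVP//B3LYP-D3(BJ)/def2-SVP in the gas phase proved 5.2 kcal/mol too high.

I move away from bare electronic energy, one term at a time. Zero-point energy is the vibrational energy a molecule keeps even in its lowest state. With that term in, I have a barrier that comes to 25.8 kcal/mol above the separated molecules, in electronic energy with zero-point energy at ωB97M-V/def2-TZVP//B3LYP-D3(BJ)/def2-SVP in the gas phase. Enthalpy comes next, and I get a barrier that comes to 24.8 kcal/mol above the separated molecules, in enthalpy at ωB97M-V/def2-TZVP//B3LYP-D3(BJ)/def2-SVP in the gas phase. Then free energy brings a barrier that comes to 40.1 kcal/mol above the separated molecules, in free energy (harmonic, 1 atm) at ωB97M-V/def2-TZVP//B3LYP-D3(BJ)/def2-SVP in the gas phase. The low modes get their own treatment, and I now have a barrier that comes to 40.6 kcal/mol above the separated molecules, in free energy (low modes after Grimme, 1 atm) at ωB97M-V/def2-TZVP//B3LYP-D3(BJ)/def2-SVP in the gas phase. I change the standard state and reach a barrier that comes to 38.7 kcal/mol above the separated molecules, in free energy (low modes after Grimme, 1 M) at ωB97M-V/def2-TZVP//B3LYP-D3(BJ)/def2-SVP in the gas phase.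

I go back to electronic energy, keep the geometries and change the level. With the saddle point and the minima on both sides kept as optimised at B3LYP-D3(BJ)/def2-SVP, the barrier in electronic energy above the separated molecules in the gas phase comes to 16.5 kcal/mol at B3LYP-D3(BJ)/def2-SVP, 22.0 kcal/mol at B3LYP-D3(BJ)/def2-TZVP, 14.9 kcal/mol at PBE0-D3(BJ)/def2-SVP, 19.1 kcal/mol at PBE0-D3(BJ)/def2-TZVP and 23.8 kcal/mol at ωB97M-V/def2-TZVP.

Solvent comes last. At B3LYP-D3(BJ)/def2-SVP, in electronic energy, a conductor-like polarizable continuum model of acetonitrile in place of the gas phase raises the barrier, counted from the separated molecules, by 2.0 kcal/mol. At B3LYP-D3(BJ)/def2-SVP, in electronic energy, a conductor-like polarizable continuum model of toluene in place of the gas phase raises the barrier, counted from the separated molecules, by 1.1 kcal/mol.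

Now I follow the step to its end. I find a reaction energy that comes to -25.9 kcal/mol between the minima at the two ends of the path, in electronic energy at ωB97M-V/def2-TZVP//B3LYP-D3(BJ)/def2-SVP in the gas phase. The calculation gives a reaction energy that comes to -31.4 kcal/mol between the separate, relaxed molecules of the two sides, in electronic energy at ωB97M-V/def2-TZVP//B3LYP-D3(BJ)/def2-SVP in the gas phase. The blind forecast of -21.0 kcal/mol for the reaction energy in electronic energy between the separate, relaxed molecules of the two sides at ωB97M-V/def2-TZVP//B3LYP-D3(BJ)/def2-SVP in the gas phase proved 10.4 kcal/mol too high.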